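In the step `C[N:4]([C:8](OC1CC1)=[O:3])[Si:9](C)(C)C>>C/[N:4]=[C:8](\OC1CC1)[O:3][Si:9](C)(C)C`, which bonds are made and broken, what sits at the reacting atoms, and how high is the barrier?

Si9-O3 has to be made and Si9-N4 has to be broken. As drawn, from left to right, this step is a 1,3-shift of a silyl group from nitrogen to oxygen.

The reactant is a neutral carbamate with no formal charges. Its carbon C8 has three neighbours: N4, O3 and an unlabelled oxygen. C8-O3 is drawn as a carbonyl double bond, and N4-C8 is drawn as a single bond. N4 carries three single bonds, to C8, to a methyl group and to Si9. Si9 carries three methyl groups, and its fourth bond goes to N4. O3 is bonded to C8 alone. Within the chain N4, C8, O3, the silicon stands on one end in the reactant, and C8 separates that end from O3.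

The unlabelled oxygen links C8 to a cyclopropyl group. The cyclopropyl group is a ring of three carbon atoms.

Two further bonds change their order in the drawing. N4-C8 rises to a double bond, and C8-O3 drops to a single bond. The methyl group on N4, the three methyl groups on Si9 and the cyclopropyl group with its oxygen keep their bonds as drawn.

The product is a neutral isomer of the reactant. N4 now bears the methyl group and the double bond to C8, O3 bridges C8 and Si9, and C8 holds two single bonds to oxygen.

Both barriers are electronic energies in the gas phase, counted from the reactant at its lowest located minimum, on geometries from B3LYP-D3(BJ)/def2-SVP. At B3LYP-D3(BJ)/def2-SVP this step's barrier is 24.3 kcal/mol, at ωB97M-V/def2-TZVP 21.5 kcal/mol: a move by -2.8 kcal/mol. In its class, 92 steps computed alike, the same change comes to -2.1 kcal/mol in the median and to between -3.6 kcal/mol and -1.5 kcal/mol in eight of ten: this step lies inside that span. The barrier at B3LYP-D3(BJ)/def2-SVP with the class's median added came within 1.5 kcal/mol of the barrier at ωB97M-V/def2-TZVP in eight of ten or more of these steps: allow for as much on a next step of the class. On this step itself 24.3 kcal/mol with the median added gives 22.2 kcal/mol, 0.7 kcal/mol from the 21.5 kcal/mol at ωB97M-V/def2-TZVP: within that allowance; with nothing added the two barriers lie 2.8 kcal/mol apart; this step is one of the 92 steps counted.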